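`C[C:6]#[CH:5].CC(C)[S:8][OH:2]`

How do the bonds C6-H2, C5-S8 and O2-H2 change in this step, and how high is its barrier: `C[C:6]#[CH:5].CC(C)[S:8][OH:2]>>CC(C)[S@:8](/[CH:5]=[CH:6]/C)=[O:2]`?

As drawn, from left to right, this step is a syn addition of a sulfenic acid to an alkyne over five centres, giving the vinyl sulfoxide. Take the two molecules in turn. The alkyne `[CH:5]#[C:6]C` is propyne: C5 is its terminal carbon and carries a hydrogen, C6 carries the methyl group, and C6-C5 is the triple bond. The sulfenic acid `CC(C)[S:8][OH:2]` has an isopropyl group and O2 on S8, and H2 sits on O2. O2-H2 breaks and C6-H2 forms, and C5-S8 forms at the other alkyne carbon. In the product `C/[CH:6]=[CH:5]/[S@:8](=[O:2])C(C)C`, C6-C5 is a double bond, S8 bears C5, the isopropyl group and a double bond to O2, and C6 bears the former H2 and the methyl group, which stands trans to S8 as drawn.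

In the steps of this class two molecules meet at the saddle point; either barrier is a height above the separated molecules; energies, harmonic frequencies and geometries are from B3LYP-D3(BJ)/def2-SVP, gas phase. At absolute zero the vibrations still hold energy, the zero-point energy; its change up to the saddle point corrects the electronic barrier. This step's correction, -1.2 kcal/mol, is the barrier with zero-point energy, 10.1 kcal/mol, less the electronic barrier, 11.3 kcal/mol. 338 steps counted for the class: a median correction of -1.3 kcal/mol, four in five between -1.6 kcal/mol and -0.7 kcal/mol; this step's correction lies inside that range. A margin of 0.6 kcal/mol around the electronic barrier less 1.3 kcal/mol took in at least four in five of these steps: keep it for a further step. For this step the median correction gives 10.0 kcal/mol, the computed barrier 10.1 kcal/mol: a gap of 0.1 kcal/mol, inside the margin.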